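The task is to follow the step `CCC/[CH:1]=[CH:6]/[CH2:7][O:3][C:4](N(C)C)=[S:2]>>CCC[C@@H:1]([CH:6]=[CH2:7])[S:2][C:4](N(C)C)=[O:3]` from the reactant end of the path to the product end, and to give its barrier and the order in which its bonds change.

The ring in which the bonds change has six atoms: C1, C6, C7, O3, C4 and S2, in that order around it. The step drawn here, read from left to right, is a [3,3] rearrangement of an O-allylic thiono compound to the S-allylic thiolo compound, drawn as one step. In the reactant, C1 and C6 share the carbon-carbon double bond, and C1 bears the propyl chain. C7 is a methylene group joined to C6 on one side and to O3 on the other. O3 is joined to C4, and C4 holds the dimethylamino group and the double bond to S2. In the product, S2 is bonded to C1, which still bears the propyl chain. C6 and C7 now share the double bond, and C4 holds a double bond to O3. S2-C1 forms and O3-C7 breaks. Within the same ring, C4-O3 rises to a double bond, C7-C6 rises to a double bond, S2-C4 drops to a single bond and C6-C1 drops to a single bond.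

The level is B3LYP-D3(BJ)/def2-SVP in the gas phase, the energies are given in electronic energy and a barrier is counted from the minimum at the reactant end of the path, unless something else is named. Bond orders are Wiberg bond orders in the IAO basis.

On the climb, S2-C1 and O3-C7 are the bonds to look at: the point at 26% of the stretch of the path in which the bonds change has an electronic energy at B3LYP-D3(BJ)/def2-SVP in the gas phase of 25.7 kcal/mol above the minimum at the reactant end of the path, with 2.69 Å for S2-C1 (bond order 0.20), 1.84 Å for O3-C7 (0.51). Where does the transition state lie? The transition state lies at 33% of the stretch of the path in which the bonds change. How high is it? The calculation gives a 26.2 kcal/mol barrier above the minimum at the reactant end of the path, in electronic energy at B3LYP-D3(BJ)/def2-SVP in the gas phase. Beside that stands a 31.7 kcal/mol barrier above the minimum at the reactant end of the path, in electronic energy at ωB97M-V/def2-TZVP//B3LYP-D3(BJ)/def2-SVP in the gas phase. How far have the two bonds come at that saddle point? The two forming and breaking bonds have made 41% of their change in bond order at the transition state, on average: by that measure (under 40% early, over 60% late) it is central; where it lies on the way, in per cent of the stretch, is another measure. Which of the two is further along there? At the transition state, O3-C7 is further along than S2-C1. Do O3-C7 and S2-C1 change together or one after the other? Along the path O3-C7 changes before S2-C1. At what point of the stretch does each bond reach the midpoint of its change? O3-C7 has made half of its change by 30% of the stretch of the path in which the bonds change, and S2-C1 has made half of its change by 50% of that stretch. The path runs in one stage. In the optimised saddle point, the six atoms of the ring lie in a chair.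

Beyond the saddle point, S2-C1 and O3-C7 are again the bonds to read: the point at 97% of the stretch of the path in which the bonds change has an electronic energy at B3LYP-D3(BJ)/def2-SVP in the gas phase of 6.5 kcal/mol above the minimum at the reactant end of the path, with 2.02 Å for S2-C1 (bond order 0.85), 2.56 Å for O3-C7 (0.02). At 97% of that stretch the path is not yet at its end: the energy there lies 16.2 kcal/mol above the minimum at the product end of the path. The step has a reaction energy of -9.7 kcal/mol between the minima at the two ends of the path, in electronic energy at B3LYP-D3(BJ)/def2-SVP in the gas phase.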